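Student: For `CC[CH:6]=[N+:3]=[N-:8].C[C:2]#[C:9]C1CCC1>>CC[C@H:6]1[N:3]=[N:8][C:2](C)=[C:9]1C1CCC1`, how high is the barrier, and how far does that number differ from one level of theory to another?

Tutor: Let us take the bonds in the drawing. C6-C9 forms and N8-C2 forms, so two new bonds have to be made. C6-N3, drawn double on the left, drops to a single bond. C9-C2 is drawn triple on the left and double on the right. C6 carries the ethyl group, C2 the methyl group and C9 the cyclobutyl group. The new ring of the product holds five atoms: C6, N3, N8, C2 and C9.

The step drawn here, read from left to right, is a 1,3-dipolar cycloaddition of a diazo compound to an alkyne.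

The saddle point and the minima on both sides were optimised at B3LYP-D3(BJ)/def2-SVP. At the saddle point, the reacting atoms form a ring of five atoms. Every other level we look at is a single point on those same geometries. So there are two questions. How high is the barrier at the geometry's own level? And what does each single point give on those structures?

Energies are given in electronic energy at B3LYP-D3(BJ)/def2-SVP in the gas phase and a barrier is counted from the separated molecules, unless something else is named. For the geometry's own level, the calculation gives a barrier of 12.8 kcal/mol at B3LYP-D3(BJ)/def2-SVP in the gas phase, in electronic energy, above the separated molecules. The step as a whole comes with a -54.6 kcal/mol reaction energy at B3LYP-D3(BJ)/def2-SVP in the gas phase, in electronic energy, between the separate, relaxed molecules of the two sides.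

Now the single points, taking the names in turn. Begin with B3LYP/6-31G(d). Its single point yields a barrier of 19.5 kcal/mol at B3LYP/6-31G(d)//B3LYP-D3(BJ)/def2-SVP in the gas phase, in electronic energy, above the separated molecules. The two ends of the step stand at a -49.1 kcal/mol reaction energy at B3LYP/6-31G(d)//B3LYP-D3(BJ)/def2-SVP in the gas phase, in electronic energy, between the separate, relaxed molecules of the two sides. How far is that barrier from the one we began with? Going from B3LYP-D3(BJ)/def2-SVP to B3LYP/6-31G(d)//B3LYP-D3(BJ)/def2-SVP, in electronic energy in the gas phase, raises the barrier, counted from the separated molecules, by 6.7 kcal/mol.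

Next stands M06-2X/6-31G(d), with the basis set of the previous entry. Here the computed step has a barrier of 14.6 kcal/mol at M06-2X/6-31G(d)//B3LYP-D3(BJ)/def2-SVP in the gas phase, in electronic energy, above the separated molecules. Its two ends are separated by a -60.2 kcal/mol reaction energy at M06-2X/6-31G(d)//B3LYP-D3(BJ)/def2-SVP in the gas phase, in electronic energy, between the separate, relaxed molecules of the two sides. And the shift for this entry? Going from B3LYP-D3(BJ)/def2-SVP to M06-2X/6-31G(d)//B3LYP-D3(BJ)/def2-SVP, in electronic energy in the gas phase, raises the barrier, counted from the separated molecules, by 1.8 kcal/mol.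

Now the basis set changes while the name in front stays, which brings us to M06-2X/def2-TZVP. This single point yields a barrier of 17.9 kcal/mol at M06-2X/def2-TZVP//B3LYP-D3(BJ)/def2-SVP in the gas phase, in electronic energy, above the separated molecules. For the whole step it has a -52.5 kcal/mol reaction energy at M06-2X/def2-TZVP//B3LYP-D3(BJ)/def2-SVP in the gas phase, in electronic energy, between the separate, relaxed molecules of the two sides. What is the shift this time? Going from B3LYP-D3(BJ)/def2-SVP to M06-2X/def2-TZVP//B3LYP-D3(BJ)/def2-SVP, in electronic energy in the gas phase, raises the barrier, counted from the separated molecules, by 5.1 kcal/mol.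

Two levels remain, both with the basis set of the geometry: PBE0-D3(BJ)/def2-SVP and ωB97X-D/def2-SVP. Take them in that order. The calculation arrives at a barrier of 12.4 kcal/mol at PBE0-D3(BJ)/def2-SVP//B3LYP-D3(BJ)/def2-SVP in the gas phase, in electronic energy, above the separated molecules. The whole step comes with a -63.1 kcal/mol reaction energy at PBE0-D3(BJ)/def2-SVP//B3LYP-D3(BJ)/def2-SVP in the gas phase, in electronic energy, between the separate, relaxed molecules of the two sides. What of the shift? Going from B3LYP-D3(BJ)/def2-SVP to PBE0-D3(BJ)/def2-SVP//B3LYP-D3(BJ)/def2-SVP, in electronic energy in the gas phase, moves the barrier, counted from the separated molecules, by 0.4 kcal/mol: the two values count as about the same.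

The last entry has a barrier of 15.7 kcal/mol at ωB97X-D/def2-SVP//B3LYP-D3(BJ)/def2-SVP in the gas phase, in electronic energy, above the separated molecules. Its value for the whole step is a -61.4 kcal/mol reaction energy at ωB97X-D/def2-SVP//B3LYP-D3(BJ)/def2-SVP in the gas phase, in electronic energy, between the separate, relaxed molecules of the two sides. One shift is still open. Going from B3LYP-D3(BJ)/def2-SVP to ωB97X-D/def2-SVP//B3LYP-D3(BJ)/def2-SVP, in electronic energy in the gas phase, raises the barrier, counted from the separated molecules, by 2.9 kcal/mol.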